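`C[N:5]=[N+:4]=[N-:6].Fc1cc(F)cc([C:2]#[CH:7])c1>>C[n:5]1[n:4][n:6][c:2](-c2cc(F)cc(F)c2)[cH:7]1`

`C[N:5]=[N+:4]=[N-:6].Fc1c(F)c(F)c([C:2]#[CH:7])c(F)c1F>>C[n:5]1[n:4][n:6][c:2](-c2c(F)c(F)c(F)c(F)c2F)[cH:7]1`

One class holds both reactions shown: taken from left to right as drawn, either one is a 1,3-dipolar cycloaddition of an azide to an alkyne.

The two reactions differ in the one group on C2: the 3,5-difluorophenyl member carries a 3,5-difluorophenyl group there, and the pentafluorophenyl member carries a pentafluorophenyl group. In the pentafluorophenyl member, all five benzene ring carbons beyond the point of attachment bear fluorine; in the 3,5-difluorophenyl member, two of them bear fluorine and three bear hydrogen. The left-hand side of each member holds two molecules. One is methyl azide, the same in both members, a chain of three nitrogens with the methyl group on N5, a formal positive charge on N4 and a formal negative charge on N6. The other is a terminal alkyne, with the triple bond between C2 and C7 and the aryl group on C2. The right-hand side of each member is a single molecule with a five-membered ring of N5, N4, N6, C2 and C7. Two new bonds close this ring: N5-C7 and N6-C2. No labelled pair comes apart. The triple bond C7-C2 and the double bonds N5-N4 and N4-N6 are gone as drawn, and these three pairs are ring bonds on the right-hand side. The formal charges are gone as well. The changed group sits directly on C2 on both sides, and C2 is an atom that gains a new bond. The fluorine atoms that distinguish the two members lie further off, on the benzene ring.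

For both members the reaction energy is taken between the separate, relaxed molecules of the two sides, right-hand side less left-hand side; lower means further towards the negative; at 1.0 kcal/mol or less apart, two reaction energies are too close to call; only the level changes; the reaction energies stay electronic and in the gas phase; the structures of reactants and products were optimised once, at B3LYP-D3(BJ)/def2-SVP, and both levels use them.

The 3,5-difluorophenyl member's reaction energy at B3LYP-D3(BJ)/def2-SVP amounts to -76.9 kcal/mol, the pentafluorophenyl member's to -75.5 kcal/mol: the 3,5-difluorophenyl member is lower in reaction energy by 1.4 kcal/mol.

At B3LYP-D3(BJ)/def2-TZVP, -68.7 kcal/mol is computed as the reaction energy of the 3,5-difluorophenyl member, -67.1 kcal/mol as that of the pentafluorophenyl member; the two differ by 1.6 kcal/mol, with the 3,5-difluorophenyl member the lower.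

The difference, the pentafluorophenyl member's reaction energy less the 3,5-difluorophenyl member's, is what a formal exchange would cost or give: the pentafluorophenyl member's reaction forwards together with the 3,5-difluorophenyl member's backwards.

Putting B3LYP-D3(BJ)/def2-TZVP in place of B3LYP-D3(BJ)/def2-SVP shifts the 3,5-difluorophenyl member's reaction energy by +8.2 kcal/mol and the pentafluorophenyl member's by +8.4 kcal/mol; with its sign, the difference is +1.4 kcal/mol before and +1.6 kcal/mol after the change, 0.2 kcal/mol apart.

For this class the count runs over 697 pairs, which draw on 504 reactions: a reaction energy shifts by 8.3 kcal/mol in the median, a difference by 0.5 kcal/mol (sizes only); eight in ten differences change by 0.9 kcal/mol at most; a lower member is named at B3LYP-D3(BJ)/def2-SVP in 438 pairs; at B3LYP-D3(BJ)/def2-TZVP that member stays lower in 390, gives way in none, and the call is too close in 48; the pairs counted for the class include this pair.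

For one more pair from the class, the difference at B3LYP-D3(BJ)/def2-SVP serves as the estimate at B3LYP-D3(BJ)/def2-TZVP, to within 0.9 kcal/mol eight times out of ten; the lower member stays the lower in 390 of 438 pairs that can be ranked; one reaction energy alone shifts by 8.3 kcal/mol in the median, at least double the 0.5 kcal/mol of a difference; the accuracy of either level is not what these counts test.

This pair: a change of 0.2 kcal/mol in the difference, within the 0.9 kcal/mol that covers eight pairs in ten; the 3,5-difluorophenyl member stays the lower member, at B3LYP-D3(BJ)/def2-SVP and at B3LYP-D3(BJ)/def2-TZVP.

How often such an estimate holds was counted on some computed cases of the class; for further cases it may hold less often.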